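`C=[C:1](C)[O:2][NH:3]CC`

Which bond has to be made and which has to be broken, N3-C1 or C1-O2? Read them off the drawing: `C=[C:1](C)[O:2][NH:3]CC>>C=[C:1](C)[N@@H+:3](CC)[O-:2]`. The class of this step gathers steps that start from one molecule, drawn from two public data sets and recomputed alike, in each of which, as here, a carbon-nitrogen bond forms and a carbon-oxygen bond breaks. Of a structure only the changing bonds, and which of them have an atom in common, decide on membership; 10 non-hydrogen atoms is the largest member's size.

What do you have in front of you at the start? You have an open chain in which O2 is the link between C1 and N3. Take C1 to begin with. It is an alkene carbon: it carries a methyl group, it is joined by a double bond to a terminal methylene group, and its third neighbour is O2. What about O2? It has two neighbours, C1 and N3, and it carries no formal charge. N3 carries one hydrogen and an ethyl group beside O2, and it is neutral as well. Now you can say what the step does to these three atoms. C1-O2 breaks and N3-C1 forms, and the alkenyl carbon C1 has exchanged O2 for N3 as its partner. What is new in the product? N3 bears four different groups, with the isopropenyl group joined through C1, and it has a formal positive charge. O2 is left with a single neighbour and a formal negative charge. The product is drawn with one definite configuration at N3.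

The geometries come from B3LYP-D3(BJ)/def2-SVP; the barriers, electronic energies in the gas phase, count from the minimum at the reactant end of the path. 54.9 kcal/mol at B3LYP-D3(BJ)/def2-SVP, 52.6 kcal/mol at ωB97M-V/def2-TZVP: this step's barrier moves by -2.3 kcal/mol between the two. In its class, 120 steps computed alike, the same change comes to -0.6 kcal/mol in the median and to between -2.1 kcal/mol and +3.6 kcal/mol in eight of ten: this step lies under the lower end of that span. Here the allowance outweighs the class's median move, -0.6 kcal/mol; take the barrier at B3LYP-D3(BJ)/def2-SVP of a next step computed alike and add the median of its class; the barrier at ωB97M-V/def2-TZVP should lie within 4.2 kcal/mol of that: of the steps counted, eight of ten or more bear that out. Taken as it is, this step's barrier at B3LYP-D3(BJ)/def2-SVP misses the one at ωB97M-V/def2-TZVP by 2.3 kcal/mol; with the median added it reads 54.3 kcal/mol and misses by 1.7 kcal/mol: within the allowance; that allowance is the span's longer side from the median: a step can lie beyond the end nearer the median and within the allowance. The 120 steps counted include this step.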